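The reactant `c1ccc(O[C@@H:6]([CH2:4][CH:2]=[CH2:5])[CH:9]=[CH2:7])cc1` is a chain of six carbon atoms with a terminal alkene at each end. C6 is the stereocentre: it bears the phenoxy oxygen, the vinyl group made of C9 and C7, and the methylene carbon C4. C4 is joined to C2, and C2 carries the terminal methylene C5. In the product `c1ccc(O/[CH:6]=[CH:9]\[CH2:7][CH2:5][CH:2]=[CH2:4])cc1` the oxygen sits on an alkene carbon, and C7 and C5 are neighbouring methylene groups in the chain. Reading one drawing against the other gives the changes. The bond C5-C7 forms between the two alkene ends, and C4-C6 breaks. C2-C4 rises to a double bond, and so does C6-C9. C5-C2 drops to a single bond, as does C9-C7. At the transition state the reacting atoms form a ring of six atoms, and its shape is a chair.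

What would one expect from the structures alone? The forecaster reasoned that the lone pair on the oxygen could support C6 while its bond to C4 stretches. It therefore expected the cleavage of C4-C6 to change before the closure of C5-C7. The forecaster thought that the oxygen on an alkene carbon in the product should pull the saddle point toward the reactant side, and it judged that the easier cleavage should offset this pull, so that the guess was a central transition state. For the barrier the forecaster assumed the cost of an unsubstituted rearrangement of this type, and it expected the oxygen substituent and the conjugation gained in the product to take something off. The forecaster pictured one saddle point with nothing between reactant and product, so the path should run in a single stage.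

Two conventions come before the numbers. Throughout, by bond order is meant the Wiberg bond order in the IAO basis. As for the energies, energies are given in electronic energy at B3LYP-D3(BJ)/def2-SVP in the gas phase, unless something else is named, and a barrier is counted from the minimum at the reactant end of the path.

The path is followed from the reactant end, and the pair of bonds to watch is the one across the ring, C5-C7 and C4-C6. Near the start of the stretch the two alkene ends already face each other: 3% into the stretch of the path in which the bonds change, the electronic energy at B3LYP-D3(BJ)/def2-SVP in the gas phase stands at 10.8 kcal/mol above the minimum at the reactant end of the path; C5-C7 is 2.60 Å long (bond order 0.06), C4-C6 is 1.60 Å long (0.92).

The next thing to ask is where the top of the path lies. In the calculation, the transition state comes at 51% of the stretch of the path in which the bonds change. Concerning this position, the blind forecast that the transition state would be central holds: judged by how far the bond changes have come, the transition state is central. The climb to that point is a barrier in electronic energy above the minimum at the reactant end of the path at B3LYP-D3(BJ)/def2-SVP in the gas phase that comes to 30.9 kcal/mol. On the same geometries the second treatment yields a barrier in electronic energy above the minimum at the reactant end of the path at ωB97M-V/def2-TZVP//B3LYP-D3(BJ)/def2-SVP in the gas phase that comes to 37.4 kcal/mol. Set against the path's own value, the blind forecast of 30.0 kcal/mol for the barrier in electronic energy above the minimum at the reactant end of the path at B3LYP-D3(BJ)/def2-SVP in the gas phase came out 0.9 kcal/mol too low, which counts as a hit.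

How do the two bonds across the ring share the stretch? For the closing bond, C5-C7 reaches half of its change at 55% of the stretch of the path in which the bonds change. For the opening one, C4-C6 reaches half of its change at 48% of that stretch. On the sequence: the blind forecast that C4-C6 would change before C5-C7 along the path has the numbers leaning in its favour: they put C4-C6 ahead, though not by enough on every measure for a firm call.

Beyond the top, the same two bonds are looked at once again near the product end of the stretch, where C7 and C5 have become chain neighbours: 99% into the stretch of the path in which the bonds change, the electronic energy at B3LYP-D3(BJ)/def2-SVP in the gas phase stands at 8.3 kcal/mol above the minimum at the reactant end of the path; C5-C7 is 1.62 Å long (bond order 0.93), C4-C6 is 2.57 Å long (0.05).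

There remains the form of the profile between these two ends. The blind forecast that the path would run in one stage holds: the path runs in one stage.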